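Notes to self on what "the barrier" means for this one: `S(c1nc[n:6]c2n([C@@H]3O[C@H](CO)[C@H]([C@H]3O)O)ccc12)C.[CH3:5][Br:1]>>[C@H]1(n2c3c(cc2)c(nc[n+:6]3[CH3:5])SC)[C@@H]([C@H](O)[C@H](O1)CO)O.[Br-:1]`. Reading the substrate as drawn: N6 sits in the six-membered ring of the fused ring system. One neighbour of N6 is a ring carbon with one hydrogen, and the other is a fusion carbon. That fusion carbon also carries the ring nitrogen of the five-membered ring, and this nitrogen bears the sugar. The methylthio group stands on a ring carbon on the other side of the second nitrogen of the six-membered ring, so it is not a neighbour of N6. The bromomethane offers C5 with three hydrogens and Br1. In the product, N6 carries the methyl group and a formal plus charge, and Br1 is bromide. N6-C5 forms and C5-Br1 breaks.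

In kind, the step is a displacement of halide from an alkyl halide by the ring nitrogen of a pyridine-type ring.

How high is the saddle point of this step? In which kind of energy, and counted from where? One saddle point can carry several correct numbers, so each one needs its labels.

For the base case, the measure is gas-phase electronic energy, from the separated molecules, except where stated. Behind both geometries and energies stands OrbMol v2, which is a neural network potential. The saddle point of this step has a 24.4 kcal/mol barrier in electronic energy above the separated molecules. The path was traced from a single starting conformer.

The next kind of energy available here is free energy. Treating low modes after Grimme means that each vibration's entropy lies between that of a harmonic oscillator and that of a free rotor, the softer the vibration the closer to the rotor, while zero-point energy and enthalpy stay harmonic. Moving to free energy, on the scale of free energy (298 K, 1 atm, low modes treated after Grimme), the barrier counted from the separate molecules lies 13.7 kcal/mol higher than in electronic energy. The calculation then places the saddle point at a 38.1 kcal/mol barrier in free energy above the separate molecules.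

Now the reference: with two partners, from where is the barrier counted? The electronic barrier is 5.4 kcal/mol higher from the two partners' complex than from the separated molecules. The same saddle point carries a 29.8 kcal/mol barrier in electronic energy above the two partners' complex. Its free-energy counterpart is a 32.0 kcal/mol barrier in free energy above the two partners' complex. The potential aims to copy ωB97M-V with def2-TZVPD.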